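Which bonds have to be made and broken in `C[C:7](=[O:8])[C:6](c1ccccn1)=[C:4]=[O:1].CO[C:3]#[CH:9]>>CO[c:3]1[o:8][c:7](C)[c:6](-c2ccccn2)[c:4](=[O:1])[cH:9]1`? Two bonds form, O8-C3 and C4-C9, and no bond breaks. Now you look at what each new bond joins. O8 is the oxygen of the acetyl group, double-bonded to C7, and C7 carries the methyl group. C3 is the alkyne carbon that carries the methoxy group. C4 is the middle carbon of the ketene unit, double-bonded to C6 on one side and to O1 on the other. C9 is the alkyne carbon that carries the hydrogen.

What do those two new bonds close? Walk along the ketene: O8, C7, C6, C4 form a chain of four atoms, and the alkyne supplies C3 and C9, so the product has a ring of six atoms. And what must happen to the bonds inside that ring? O8-C7 drops to a single bond. C6-C4 drops to a single bond as well. C7-C6 rises to a double bond. C3-C9 is a triple bond in the alkyne and a double bond in the product.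

So you can read the product off the drawing: `CO[c:3]1[cH:9][c:4](=[O:1])[c:6](-c2ccccn2)[c:7](C)[o:8]1`, a pyranone. O8 is now the ring oxygen, with C3 and its methoxy group on one side and C7 and its methyl group on the other. C4 is the ring carbonyl carbon, with O1 on it. The pyridine ring stays on C6 and keeps every bond it had.

How high is the saddle point of this step? No structure was relaxed in a solvent: each number there rests on single points at the gas-phase geometries and is set against the gas phase; energies are electronic, at B3LYP-D3(BJ)/def2-SVP, the barrier counted from the complex of the two partners; 0.5 kcal/mol or less counts as about the same. For this step the calculation gives a barrier of 12.1 kcal/mol in the gas phase. The conductor-like model leaves the barrier unchanged to the tenth of a kcal/mol in acetonitrile and leaves it unchanged to the tenth of a kcal/mol in toluene: both count as about the same as in the gas phase. SMD raises the barrier by 0.1 kcal/mol in acetonitrile and leaves it unchanged to the tenth of a kcal/mol in toluene: both count as about the same as in the gas phase. For each solvent the two continuum models, the conductor-like one and SMD, give barriers within 0.5 kcal/mol of each other. By charge is meant the IAO charge. The labelled atoms are O8 and C7 of the acetyl group, C6, C4 and O1 of the ketene unit, and C3 and C9 of the alkyne; at them O8-C3 and C4-C9 form, O8-C7 and C6-C4 drop to single bonds, C7-C6 rises to a double bond, and the triple bond C3-C9 becomes a double bond. Signs aside, the labelled atoms bear about as much charge at the transition state as at the reactant end of the path. In every 100 steps computed alike whose labelled atoms bear about as much charge, signs aside, at the transition state, acetonitrile in the conductor-like model lowers the barrier in 46, raises it in 18 and leaves it about the same in 36: this step belongs to the 36 with about the same barrier; in SMD acetonitrile leaves this step's barrier about the same.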